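Problem. Water adds to the cyclobutanone `CC1(N)CC(C)(N)C1=O` and opens its ring: `CC1(N)C[C:3](C)(N)[C:5]1=O.[OH2:2]>>CC(N)(C[CH:3](C)N)[C:5](=O)[OH:2]`. How high is the barrier, and what are the lengths of the four changing bonds at the transition state? Barriers are counted from the separate reactants, each as the data set optimised it on its own; unless something else is named they are given in electronic energy, in the gas phase, at B3LYP-D3/TZVP. The RGD1 data set gives the energies, at B3LYP-D3/TZVP; ours, on the set's geometries, are the bond orders and charges, at B3LYP-D3(BJ)/def2-SVP; the set assigned the saddle point to this reaction with a trained classifier, and it reports no path followed from it at a DFT level.

Solution. I read the structures before anything else. The reactant ring has four carbons. C5 is the carbonyl carbon, and C3 is one of its two ring neighbours; C3 carries a methyl group and an amino group. The other ring neighbour of C5 carries the same two groups, and a methylene carbon closes the ring. Water brings O2 and H2.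

In the product the ring is gone. C5 now sits in a carboxylic acid group, with O2 as its hydroxyl oxygen. C3 has the former H2 in place of its old bond to C5. So four bonds change: C5-O2 forms, C3-H2 forms, O2-H2 breaks, C3-C5 breaks. The product side is one open-chain molecule.

What kind of transition state does that give? The four reacting atoms are C3, C5, O2 and H2, and each changing bond joins two of them, so they make a ring of four atoms. Water lies across the bond that breaks, oxygen toward C5 and hydrogen toward C3.

How do the four distances look at that saddle point? The calculation gives 1.53 Å for C3-H2 and 1.81 Å for C5-O2 and 1.23 Å for O2-H2 and 2.06 Å for C3-C5 at the transition state.

How far has each bond come there? A note on definitions: the charges are IAO charges and the bond orders are of Wiberg's kind, in the IAO basis, at B3LYP-D3(BJ)/def2-SVP on the data set's geometries. For the ring bond and the water bond, C3-C5 stands at 63% of its change in bond order at the transition state, and O2-H2 stands at 56% of its change in bond order. For the two new bonds, C5-O2 stands at 42% of its change in bond order, and C3-H2 stands at 30% of its change in bond order. Does the ring bond compare clearly with the bonds that replace it? C3-C5 is further along than C5-O2 at the transition state, and at the transition state, C3-H2 is less advanced than C3-C5.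

Where does the saddle point stand overall? On the average, the four forming and breaking bonds have made 48% of their change in bond order on average at the transition state; this is a central transition state.

Is there charge on the carbon that takes up H2? The calculation gives -0.01 e on C3 at the transition state, beside 0.40 e on C5 and -0.62 e on O2.

Now the main question: how high is the climb? The calculation gives a barrier of 50.2 kcal/mol in electronic energy at B3LYP-D3/TZVP in the gas phase (above the separate reactants, each as the data set optimised it on its own).

What does opening the ring return? The calculation gives a reaction energy of -35.1 kcal/mol in electronic energy at B3LYP-D3/TZVP in the gas phase (between the molecules of the two sides, each as the data set optimised it on its own).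

And the way back, closing the ring and expelling water? For that the calculation gives a reverse barrier in electronic energy at B3LYP-D3/TZVP in the gas phase (above the product as the data set optimised it on its own) that comes to 85.3 kcal/mol.

Answer: a barrier of 50.2 kcal/mol in electronic energy at B3LYP-D3/TZVP in the gas phase (above the separate reactants, each as the data set optimised it on its own); C3-H2 at 1.53 Å and C5-O2 at 1.81 Å and O2-H2 at 1.23 Å and C3-C5 at 2.06 Å at the transition state.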